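The bonds that have to be made and broken are read from the two sides of the step: `FC(F)(F)[C:3]([CH:2]=[CH2:8])=[CH2:9].O=C/[CH:6]=[CH:1]/Cl>>O=C[C@H:6]1[CH2:9][C:3](C(F)(F)F)=[CH:2][CH2:8][C@@H:1]1Cl`. The step drawn here, read from left to right, is a Diels-Alder reaction. Two molecules stand on the left. The diene `[CH2:8]=[CH:2][C:3](=[CH2:9])C(F)(F)F` is a chain of four carbons, C8, C2, C3 and C9, with double bonds at C8-C2 and C3-C9 and a single bond at C2-C3. C8 and C9 are its two methylene ends, C2 bears one hydrogen, and C3 carries a trifluoromethyl group. The dienophile `O=C/[CH:6]=[CH:1]/Cl` is an aldehyde with a double bond at C1-C6; the formyl group sits on C6 and a chlorine atom on C1, and these two groups are trans across that double bond as drawn. One molecule stands on the right: `O=C[C@H:6]1[CH2:9][C:3](C(F)(F)F)=[CH:2][CH2:8][C@@H:1]1Cl`, with a six-membered ring of carbon atoms running C1, C6, C9, C3, C2, C8. Two bonds form, C8-C1 and C9-C6, and none breaks. Each of C8-C2, C3-C9 and C1-C6 drops to a single bond, and C2-C3 rises to a double bond. C1 and C6 each bear one hydrogen in the ring and are its two stereocentres, with configurations as drawn. The comparison is of electronic energies in the gas phase; both levels are run on one set of geometries, from B3LYP-D3(BJ)/def2-SVP; by reaction energy is meant the difference between the separate, relaxed molecules of the two sides. This step's reaction energy is -49.9 kcal/mol at B3LYP-D3(BJ)/def2-SVP and -41.2 kcal/mol at B3LYP-D3(BJ)/def2-TZVP; that is a shift of +8.7 kcal/mol. Over 4,069 counted steps of this class, the shift has a median of +7.6 kcal/mol, eight of ten from +5.0 kcal/mol to +8.9 kcal/mol; this step is among those counted and lies inside that span. With a further step of this class in hand, the estimate of the reaction energy at B3LYP-D3(BJ)/def2-TZVP is the value at B3LYP-D3(BJ)/def2-SVP plus 7.6 kcal/mol, with a margin of 2.6 kcal/mol, as far as that span reaches from the median; that margin is on the change of level alone. This step by the rule: -49.9 kcal/mol plus 7.6 kcal/mol comes to -42.3 kcal/mol, where B3LYP-D3(BJ)/def2-TZVP gives -41.2 kcal/mol, a gap of 1.1 kcal/mol, inside the margin. This step's reaction energy is better taken from ωB97M-V/def2-TZVP, which on the same geometries gives -50.5 kcal/mol.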